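`[CH:5]#[N+:2][CH2-:8].COC(=O)[CH:7]=[CH2:4]`

What does the group on C7 do to the barrier when `C#[N+][CH2-]` adds across a terminal alkene? The methoxycarbonyl member is drawn as `[CH:5]#[N+:2][CH2-:8].COC(=O)[CH:7]=[CH2:4]>>COC(=O)[C@@H:7]1[CH:5]=[N:2][CH2:8][CH2:4]1`, and the benzyl member has `c1ccc(C[CH:7]=[CH2:4])cc1` as its alkene. In both members C5-C7 and C8-C4 form. The drawn product holds a five-membered ring. The varied group stands on C7, an atom that gains a bond, while C4 carries only hydrogens in both alkenes. The methoxycarbonyl group joins C7 through its carbonyl carbon. The benzyl group joins it through a methylene carbon, with the phenyl ring one atom further off.

The forecaster pictured the ylide as a strongly nucleophilic dipole with its electron density concentrated on C8, probably mistaking the nucleophilic end, which in this nitrile ylide is usually placed at C5. It reasoned that the barrier would depend on how well the alkene could accept that density. An ester directly on C7 was expected to lower the empty orbital of the alkene and to leave C4 electron-poor for the attack of C8. The forecaster argued that the methylene of the benzyl group would insulate the phenyl ring from the double bond. That alkene should behave like a simple alkyl-substituted one, mildly electron-rich. The forecaster concluded that the methoxycarbonyl member would have the lower barrier and would lie below the other by a gap of its own estimate.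

Unless something else is named, an energy here is an electronic energy at ωB97M-V/def2-TZVP on geometries from B3LYP-D3(BJ)/def2-SVP in the gas phase and a barrier is counted from the separated molecules. The blind forecast that the methoxycarbonyl member would have the lower barrier holds: the barrier in electronic energy above the separated molecules at ωB97M-V/def2-TZVP//B3LYP-D3(BJ)/def2-SVP in the gas phase for the benzyl member, 7.2 kcal/mol, is higher than that for the methoxycarbonyl member, 1.8 kcal/mol. On the size of the difference, the blind forecast of 5.5 kcal/mol for the gap by which the methoxycarbonyl member would lie below the other, both barriers taken in electronic energy above the separated molecules at ωB97M-V/def2-TZVP//B3LYP-D3(BJ)/def2-SVP in the gas phase, came out 0.1 kcal/mol too large, which counts as a hit. Set side by side in the calculation, the barrier in electronic energy above the separated molecules at ωB97M-V/def2-TZVP//B3LYP-D3(BJ)/def2-SVP in the gas phase of the benzyl member lies 5.4 kcal/mol above that of the methoxycarbonyl member.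

The group stands on C7. The bond to ask about next is C5-C7, and here C5-C7 at the transition state of the benzyl member, 2.42 Å, is shorter than that bond at the transition state of the methoxycarbonyl member, 2.51 Å. For the bond at the other end of the alkene, C8-C4 at the transition state of the benzyl member, 2.45 Å, is longer than that bond at the transition state of the methoxycarbonyl member, 2.39 Å. Within the methoxycarbonyl member, C8-C4 at the transition state of the methoxycarbonyl member, 2.39 Å, is shorter than C5-C7, 2.51 Å.

How far have the bonds come? Here the bond orders are of Wiberg's kind, in the IAO basis, at B3LYP-D3(BJ)/def2-SVP. On that measure, the mean share of their change in bond order that the two forming bonds have made at the transition state of the methoxycarbonyl member, 23%, and that at the transition state of the benzyl member, 25%, are about the same. In the benzyl member, at the transition state of the benzyl member, C8-C4 and C5-C7 are about equally far along. For the evenness of the two bonds, the synchronicity at the transition state of the methoxycarbonyl member, 0.82, is smaller than that at the transition state of the benzyl member, 0.97. Placed on the path, the transition state is early in both members.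

At the end of the step, the reaction energy in electronic energy between the separate, relaxed molecules of the two sides at ωB97M-V/def2-TZVP//B3LYP-D3(BJ)/def2-SVP in the gas phase for the methoxycarbonyl member, -75.6 kcal/mol, and that for the benzyl member, -76.4 kcal/mol, are about the same. With the energies of the geometry method itself, the barrier in electronic energy above the separated molecules at B3LYP-D3(BJ)/def2-SVP in the gas phase for the benzyl member, 4.4 kcal/mol, is higher than that for the methoxycarbonyl member, -0.7 kcal/mol.

Which C5-C7 distance goes with the lower barrier in this pair?

In this pair the lower barrier in electronic energy above the separated molecules at ωB97M-V/def2-TZVP//B3LYP-D3(BJ)/def2-SVP in the gas phase goes with the longer C5-C7 distance at the transition state.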